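`C[Si:7](C)(C)[CH2:5][C:3](C1CC1)=[O:1]>>C[Si:7](C)(C)[O:1][C:3](C1CC1)=[CH2:5]`

`C[Si:7](C)(C)[CH2:5][C:3](C=O)=[O:1]>>C[Si:7](C)(C)[O:1][C:3](C=O)=[CH2:5]`

One class holds both reactions shown: taken from left to right as drawn, either one is a 1,3-shift of a silyl group from carbon to oxygen.

The cyclopropyl member and the formyl member share the same reacting atoms: the silicon Si7 of a trimethylsilyl group, the methylene carbon C5, the carbon C3 and the oxygen O1. On the left-hand side of each reaction stands a carbonyl compound, in which C3 is double-bonded to O1 and C5 links C3 to Si7. On the right-hand side stands a silyl ether of an enol, in which O1 links C3 to Si7 and C5 is a terminal methylene end. The right-hand side has the new bond Si7-O1, and Si7-C5 is lost. C5-C3 rises to a double bond. C3-O1 drops to a single bond.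

The one group that is changed sits on C3. In the cyclopropyl member it is a ring of three carbon atoms, attached through one of them; in the formyl member it is a carbon bearing one hydrogen and a double-bonded oxygen. On both sides of each reaction, the attaching carbon of this group is bonded directly to C3, an atom whose bonds change, and stands two bonds from C5 and from O1 and three bonds from Si7.

Neither kind of energy has structures of its own: structures and harmonic frequencies are those of B3LYP-D3(BJ)/def2-SVP; both reaction energies are defined alike: the difference between the reactant and the product, each at its lowest located minimum, with the left-hand side subtracted; the four reaction energies are computed at B3LYP-D3(BJ)/def2-SVP for the gas phase; a difference of 1.0 kcal/mol or less is too close to call; above that, the lower reaction energy is the more negative or less positive one; a molecule's zero-point-corrected energy takes in, beside the electronic energy, the energy that its harmonic vibrations keep at absolute zero.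

The cyclopropyl member's reaction energy in electronic energy amounts to -5.8 kcal/mol, the formyl member's to -15.0 kcal/mol; the formyl member's reaction energy is the lower of the two, by 9.2 kcal/mol.

For the reaction energy in the zero-point-corrected energy the calculation returns -6.0 kcal/mol for the cyclopropyl member and -14.7 kcal/mol for the formyl member; the formyl member's reaction energy is the lower of the two, by 8.7 kcal/mol.

On paper, the formyl member's reaction forwards and the cyclopropyl member's backwards add up to an exchange, whose energy is the formyl member's reaction energy less the cyclopropyl member's.

The shifts from electronic energy to the zero-point-corrected energy are -0.2 kcal/mol (the cyclopropyl member) and +0.3 kcal/mol (the formyl member); with its sign, the difference is -9.2 kcal/mol before and -8.7 kcal/mol after the change, 0.5 kcal/mol apart.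

For this class the count runs over 196 pairs, which draw on 185 reactions: the median shift of a reaction energy is 0.2 kcal/mol in size, the median change of a difference 0.2 kcal/mol; eight in ten differences change by 0.4 kcal/mol or less; a lower member is named in electronic energy in 145 pairs; in the zero-point-corrected energy that member stays lower in 143, gives way in none, and the call is too close in 2; this pair was itself counted for the class.

Looking ahead to the next pair of this class, the difference in electronic energy is kept as the estimate in the zero-point-corrected energy, with 0.4 kcal/mol either way covering eight cases out of ten; the lower member stays the lower in 143 of 145 pairs that can be ranked; for a single reaction energy the median shift, 0.2 kcal/mol, is not above the 0.2 kcal/mol by which a difference changes; the accuracy of the harmonic treatment is not what these counts test.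

The rule, applied to this pair, misses by 0.5 kcal/mol, outside the 0.4 kcal/mol allowed; in electronic energy as in the zero-point-corrected energy, the lower reaction energy belongs to the formyl member.

How often such an estimate holds was counted on some computed cases of the class; for further cases it may hold less often.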